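`CC(=O)/[CH:7]=[N+:8](/C)[O-:9].CC(=O)O[CH:4]=[CH2:6]>>CC(=O)O[C@@H:4]1[O:9][N:8](C)[C@H:7](C(C)=O)[CH2:6]1`

`CC(=O)/[CH:7]=[N+:8](/C)[O-:9].N#CC[CH:4]=[CH2:6]>>CC(=O)[C@@H:7]1[N:8](C)[O:9][C@H:4](CC#N)[CH2:6]1`

Read from left to right, both reactions drawn here are of one class: each is a 1,3-dipolar cycloaddition of a nitrone to an alkene.

The nitrone is the same in the acetoxy member and the cyanomethyl member: C7 is double-bonded to N8, N8 carries a methyl group and O9, with a formal plus charge on N8 and a formal minus charge on O9, and C7 carries an acetyl group and a hydrogen. The reacting end of the alkene is the same too: C6 is a methylene end, double-bonded to C4. In both reactions two bonds form, C7-C6 and O9-C4. C7-N8 drops to a single bond, and C6-C4 drops to a single bond. No bond is lost outright in the drawing, and the products carry no formal charges. The one group that differs sits on C4, an atom that gains a bond. In the acetoxy member, C4 carries an acetoxy group, an ester attached through its oxygen, so in the product C4 is bound to two oxygens. In the cyanomethyl member, C4 carries a cyanomethyl group, a methylene attached to C4 with a cyano group at its other end. Each product is a saturated five-membered ring of C4, O9, N8, C7 and C6, with the methyl group on N8, the acetyl group on C7 and the varied group on C4.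

The kind of energy and the level stay the same throughout: electronic energy, at B3LYP-D3(BJ)/def2-SVP; the energies in both media rest on the geometries optimised in the gas phase; for either member a barrier is the height above the separated molecules; which barrier is the lower is said only for gaps over 1.0 kcal/mol.

In the gas phase the calculation gives 6.3 kcal/mol for the acetoxy member and 8.1 kcal/mol for the cyanomethyl member: the acetoxy member has the lower one, by 1.8 kcal/mol.

In a conductor-like polarizable continuum model of acetonitrile one finds a barrier of 8.3 kcal/mol for the acetoxy member and of 10.1 kcal/mol for the cyanomethyl member; between the two lies a gap of 1.8 kcal/mol, the acetoxy member being the lower.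

From the gas phase to the conductor-like model of acetonitrile the acetoxy member's barrier moves by +2.0 kcal/mol and the cyanomethyl member's by +2.0 kcal/mol: taken as the cyanomethyl member's barrier less the acetoxy member's, the gap is +1.8 kcal/mol before the change and after, no move to the tenth.

Over 161 counted pairs, made of 208 reactions of this class, by size, the median move is 2.9 kcal/mol for a barrier and 0.4 kcal/mol for a gap, and eight gaps of ten move by 1.0 kcal/mol or less; where the gap is called in the gas phase, in 97 pairs, the order holds in the conductor-like model of acetonitrile in 78, turns in 2 and is too close to call in 17; this pair is among those counted.

With a further pair of the class in view, the estimate of the gap in the conductor-like model of acetonitrile is the gap in the gas phase, to within 1.0 kcal/mol in eight cases of ten; against a gap's 0.4 kcal/mol, a barrier's own median move is 2.9 kcal/mol: twice as much or more; what is counted is how the change of medium carries through a pair, not the error of the continuum model.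

For this pair the gap's move is 0.0 kcal/mol: within the 1.0 kcal/mol of eight in ten; the order of the two holds, with the acetoxy member the lower in the gas phase as in the conductor-like model of acetonitrile.

How often such an estimate holds was counted on some computed cases of the class; for further cases it may hold less often.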